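Look at what hangs on the reacting atoms. In `C[C:4]#[N+:5][S-:8]` a methyl group sits on C4, N5 stands in the middle of the chain, and S8 at the other end carries nothing at all. In `CO[CH:2]=[CH2:9]` a methoxy group sits on C2, while C9 is a plain methylene end. So the alkene has one carbon with a substituent and one without, and its partner has a carbon end and a sulfur end. That allows two ways of joining up.

The reaction on the substituted carbon at sulfur path is `C[C:4]#[N+:5][S-:8].CO[CH:2]=[CH2:9]>>CO[C@H:2]1[S:8][N:5]=[C:4](C)[CH2:9]1`. Here C4-C9 forms and S8-C2 forms. On the substituted carbon at carbon path, `C[C:4]#[N+:5][S-:8].CO[CH:2]=[CH2:9]>>CO[C@H:2]1[C:4](C)=[N:5][S:8][CH2:9]1`, the partners meet the other way round. Here C4-C2 forms and S8-C9 forms. Both paths share the other changes: C2-C9 drops to a single bond, and the triple bond between carbon and nitrogen ends as a double bond. The products are `CO[C@@H]1CC(C)=NS1` and `CO[C@@H]1CSN=C1C`. Each product is a five-membered ring. In the first the methoxy carbon is joined to sulfur, and in the second it is joined to the carbon that holds the methyl group.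

From these structures the forecaster reasoned that the methoxy group would push electron density onto C9. The forecaster thought that S8 would be the nucleophilic end of the other partner, with C4 as its electrophilic end. The forecaster argued that the best pairing should therefore be C9 with C4, and that S8 with C2 would then be matched too. It reasoned that C2 would be better placed beside the bare sulfur than beside C4 with its methyl group. The forecaster reasoned that the other path would pair two electron-rich ends and push C2 against C4. The forecaster expected that the substituted carbon at sulfur path would have the lower barrier, and that these arguments would open a gap between the two barriers.

For what comes next, unless something else is named, an energy here is an electronic energy at ωB97M-V/def2-TZVP on geometries from B3LYP-D3(BJ)/def2-SVP in the gas phase, and a barrier is counted from the separated molecules. On the two barriers, the blind forecast that the substituted carbon at sulfur path would have the lower barrier holds: the barrier in electronic energy above the separated molecules at ωB97M-V/def2-TZVP//B3LYP-D3(BJ)/def2-SVP in the gas phase on the substituted carbon at carbon path, 13.7 kcal/mol, is higher than that on the substituted carbon at sulfur path, 9.1 kcal/mol. The blind forecast of 4.0 kcal/mol for the gap by which the substituted carbon at sulfur path would lie below the other, both barriers taken in electronic energy above the separated molecules at ωB97M-V/def2-TZVP//B3LYP-D3(BJ)/def2-SVP in the gas phase, came out 0.6 kcal/mol too small, which counts as a hit. The substituted carbon at sulfur path is favoured over the substituted carbon at carbon path, of the paths computed. In the calculation, the barrier in electronic energy above the separated molecules at ωB97M-V/def2-TZVP//B3LYP-D3(BJ)/def2-SVP in the gas phase of the substituted carbon at carbon path lies 4.6 kcal/mol above that of the substituted carbon at sulfur path.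

The finished rings have their own numbers: the reaction energy in electronic energy between the separate, relaxed molecules of the two sides at ωB97M-V/def2-TZVP//B3LYP-D3(BJ)/def2-SVP in the gas phase on the substituted carbon at sulfur path, -49.2 kcal/mol, is lower than that on the substituted carbon at carbon path, -45.4 kcal/mol. A second pair of barriers comes from the geometry calculations themselves: the barrier in electronic energy above the separated molecules at B3LYP-D3(BJ)/def2-SVP in the gas phase on the substituted carbon at sulfur path, 3.8 kcal/mol, is lower than that on the substituted carbon at carbon path, 8.7 kcal/mol.

Now to the transition states themselves, and first to what the terms mean: bond orders are Wiberg bond orders in the IAO basis and charges are IAO charges, at B3LYP-D3(BJ)/def2-SVP. The transition state is early in both paths. How much of the new bonding is in place at each? The mean share of their change in bond order that the two forming bonds have made at the transition state of the substituted carbon at sulfur path, 24%, is smaller than that at the transition state of the substituted carbon at carbon path, 32%. Next, the balance between the two new bonds: the synchronicity at the transition state of the substituted carbon at sulfur path, 0.77, is smaller than that at the transition state of the substituted carbon at carbon path, 0.94.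

The alkene carbons carry charge at this point too. The substituted carbon at sulfur path shows C2 with a charge of 0.10 e at the transition state of the substituted carbon at sulfur path and C9 with a charge of -0.37 e. The substituted carbon at carbon path shows C2 with a charge of 0.03 e at the transition state of the substituted carbon at carbon path and C9 with a charge of -0.34 e. The carbon end of the other partner comes next, with C4 with a charge of 0.13 e at the transition state of the substituted carbon at sulfur path and C4 with a charge of 0.11 e at the transition state of the substituted carbon at carbon path. That leaves the sulfur end: the charge on S8 at the transition state of the substituted carbon at carbon path, 0.00 e, is more positive than that at the transition state of the substituted carbon at sulfur path, -0.11 e.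

Does the charge on S8 go along with the barrier here?

In this pair the lower barrier in electronic energy above the separated molecules at ωB97M-V/def2-TZVP//B3LYP-D3(BJ)/def2-SVP in the gas phase goes with the more negative charge on S8 at the transition state.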